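Exam question: state how high the barrier of `O=[c:2]1[o:9][c:7](-c2cccc(-c3ccccc3F)c2)[n:3][s:6]1>>O=[C:2]=[O:9].Fc1ccccc1-c1cccc([C:7]#[N+:3][S-:6])c1` is, and what that number depends on.

The ring of `O=[c:2]1[o:9][c:7](-c2cccc(-c3ccccc3F)c2)[n:3][s:6]1` has five atoms. C2 carries the exocyclic oxygen and sits between O9 and S6. C7 sits between O9 and N3 and bears a phenyl ring, which in turn carries a second phenyl ring with a fluorine next to the link between the rings. The bonds C7-O9 and S6-C2 break, so C2 leaves with both oxygen atoms, and the chain of C7, N3 and S6 stays with the aryl group.

The step drawn here, read from left to right, is a loss of carbon dioxide from a 1,3,4-oxathiazol-2-one to a nitrile sulfide.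

From the structures, the forecaster reasoned that both ring bonds had to lengthen together on the way up. It expected the nitrile sulfide to be a high-energy, poorly stabilized dipole. The aryl group on C7 should lend mild stabilization, and the fluorine should sit too far away to matter much. For the overall balance, the forecaster reasoned that the great stability of carbon dioxide would be set against a nitrile sulfide with a weak sulfur-nitrogen bond. It judged the bonds lost and gained to be roughly even. The forecaster concluded that the stabilization of the ring would tip the step slightly uphill in electronic energy.

Barriers are counted from the reactant at its lowest located minimum; unless something else is named they are given in electronic energy, in the gas phase, at ωB97M-V/def2-TZVP//B3LYP-D3(BJ)/def2-SVP. For the saddle point, the calculation gives a barrier in electronic energy above the reactant at its lowest located minimum at ωB97M-V/def2-TZVP//B3LYP-D3(BJ)/def2-SVP in the gas phase that comes to 41.1 kcal/mol. The blind forecast of 32.0 kcal/mol for the barrier in electronic energy above the reactant at its lowest located minimum at ωB97M-V/def2-TZVP//B3LYP-D3(BJ)/def2-SVP in the gas phase came out 9.1 kcal/mol too low.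

The kinds of energy come next, beginning with the zero-point term. With that term included, the step shows a barrier in electronic energy with zero-point energy above the reactant at its lowest located minimum at ωB97M-V/def2-TZVP//B3LYP-D3(BJ)/def2-SVP in the gas phase that comes to 39.1 kcal/mol. The enthalpy brings a barrier in enthalpy above the reactant at its lowest located minimum at ωB97M-V/def2-TZVP//B3LYP-D3(BJ)/def2-SVP in the gas phase that comes to 39.6 kcal/mol. Free energy then brings a barrier in free energy (harmonic, 1 atm) above the reactant at its lowest located minimum at ωB97M-V/def2-TZVP//B3LYP-D3(BJ)/def2-SVP in the gas phase that comes to 38.0 kcal/mol.

The treatment of low modes after Grimme places the entropy of each vibration between that of a harmonic oscillator and that of a free rotor, closer to the rotor the softer the vibration, while zero-point energy and enthalpy stay harmonic. That treatment yields a barrier in free energy (low modes after Grimme, 1 atm) above the reactant at its lowest located minimum at ωB97M-V/def2-TZVP//B3LYP-D3(BJ)/def2-SVP in the gas phase that comes to 38.3 kcal/mol.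

The standard state is the remaining choice. The harmonic treatment then yields a barrier in free energy (harmonic, 1 M) above the reactant at its lowest located minimum at ωB97M-V/def2-TZVP//B3LYP-D3(BJ)/def2-SVP in the gas phase that comes to 38.0 kcal/mol. With the low modes treated after Grimme, the step has a barrier in free energy (low modes after Grimme, 1 M) above the reactant at its lowest located minimum at ωB97M-V/def2-TZVP//B3LYP-D3(BJ)/def2-SVP in the gas phase that comes to 38.3 kcal/mol.

The count can also start from another point. From the minimum at the reactant end of the path, the climb is a barrier in electronic energy above the minimum at the reactant end of the path at ωB97M-V/def2-TZVP//B3LYP-D3(BJ)/def2-SVP in the gas phase that comes to 41.1 kcal/mol.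

What remains is where the step leads. The step has a 17.3 kcal/mol reaction energy in electronic energy between the minima at the two ends of the path at ωB97M-V/def2-TZVP//B3LYP-D3(BJ)/def2-SVP in the gas phase. It also shows an 8.4 kcal/mol reaction energy in electronic energy between the minima at the two ends of the path at B3LYP-D3(BJ)/def2-SVP in the gas phase. The calculation further reports a 22.0 kcal/mol reaction energy in electronic energy between the separate, relaxed molecules of the two sides at ωB97M-V/def2-TZVP//B3LYP-D3(BJ)/def2-SVP in the gas phase. The blind forecast of 10.0 kcal/mol for the reaction energy in electronic energy between the separate, relaxed molecules of the two sides at ωB97M-V/def2-TZVP//B3LYP-D3(BJ)/def2-SVP in the gas phase came out 12.0 kcal/mol too low.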